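The reactant is an open chain in which one carbon carries a methyl group, an acetyl group and a ketene unit; the product is a cyclopropanone bearing a methyl group and an acetyl group on neighbouring ring carbons. The labelled reaction is `C[C:3](=O)[CH:4](C)[CH:1]=[C:2]=O>>C[C:3](=O)[CH:1]1[C:2](=O)[CH:4]1C`. C4-C2 forms, C3-C1 forms and C4-C3 breaks.

The IAO charges on the labelled atoms, at B3LYP-D3(BJ)/def2-SVP, in e, each at the reactant end of the path, at the transition state and at the product end: C4 -0.12, -0.11, -0.17; C3 0.39, 0.36, 0.38; C1 -0.37, -0.25, -0.25; C2 0.42, 0.38, 0.39. C1 is the ketene carbon that carries the hydrogen, placed between the cumulated carbonyl carbon C2 and the methyl-bearing carbon C4, and among the labelled atoms C1 has become more positive by 0.12 e on the way to the transition state, more than any other. By the transition state the larger part of the shift in charge on the labelled atoms has taken place.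

Bond by bond, the Wiberg order (IAO basis, at B3LYP-D3(BJ)/def2-SVP) at the reactant end of the path, the transition state, the product end: C4-C2 0.02, 0.72, 0.98; C3-C1 0.02, 0.61, 1.00; C4-C3 0.94, 0.65, 0.01; C1-C2 1.71, 1.23, 0.93. C4-C2 joins the methyl-bearing carbon to the ketene carbonyl carbon and closes the three-membered ring of the product, whereas C4-C3 is the link between that same carbon and the acetyl carbonyl carbon. In the calculation, among the bonds that form or break the one furthest along at the transition state is C4-C2, which forms, at 73% of its change in bond order; the one least far along is C4-C3, which breaks, at 31%. The synchronicity at the transition state is 0.78: it is counted only over the bonds that form or break (C4-C2, C3-C1 and C4-C3), not over those that only change their order, and 1 would mean that all of them have gone through the same share of their change in bond order. C1 is the atom at which the acetyl carbon C3 arrives, and it stays bonded to C2 on both sides of the drawing, as a double bond in the ketene and as a ring bond in the cyclopropanone. The Wiberg orders of an atom's own changing bonds, summed at the reactant end of the path, then at the transition state, then at the product end: C1 (C3-C1 and C1-C2): 1.73, 1.84, 1.93, with a value at the transition state that is neither its lowest nor its highest by as much as 0.10. The four reacting carbons, among them the migrating acetyl carbon C3, form a ring of four atoms at the transition state, and passage through it costs a 76.3 kcal/mol barrier in electronic energy above the minimum at the reactant end of the path at ωB97M-V/def2-TZVP//B3LYP-D3(BJ)/def2-SVP in the gas phase.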